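`C[C:3](C)=[C:4](N)/[C:9](N)=[N:8]/N`

Look at the reactant and walk along its chain of atoms, group by group. C3 carries two methyl groups and is joined by a double bond to C4. C4 carries an amino group and is joined by a single bond to C9. C9 carries an amino group of its own and is joined by a double bond to N8. N8 carries a third amino group, which gives the molecule a nitrogen-nitrogen bond at that end. You have two double bonds separated by one single bond, and each of the four chain atoms has something attached to it.

Here is the reaction as drawn: `C[C:3](C)=[C:4](N)/[C:9](N)=[N:8]/N>>C[C:3]1(C)[N:8](N)[C:9](N)=[C:4]1N`.

What has to change? Compare the two sides atom by atom. C3 and N8, the two ends of the chain, are bonded on the right, and the product is a four-membered ring of C3, C4, C9 and N8. The new bond C3-N8 forms. C4-C3 drops to a single bond, C9-N8 drops to a single bond, and C9-C4 rises to a double bond. One bond forms, and the other three only change their order.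

What could you say from the drawings alone? Here is how a forecaster working only from the structures reasoned. The forecaster reasoned that the amino groups on C4 and C9 should polarise the conjugated system and lower the barrier against a plain hydrocarbon ring closure. The forecaster argued that the closure would give up conjugation and gain only one sigma bond for one pi bond. The forecaster concluded that the step should be clearly uphill in energy. With the product above the reactant, the transition state should look like the product and should be late. The forecaster assumed that the closure would run as a single continuous motion, with no intermediate plateau and no hidden second event such as a proton shift.

Now to the calculation, and first its conventions. Barriers are counted from the minimum at the reactant end of the path; unless something else is named they are given in electronic energy, in the gas phase, at B3LYP-D3(BJ)/def2-SVP. Also, the bond orders are of Wiberg's kind, in the IAO basis.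

Follow the path from the reactant end, and keep your eye on one pair of atoms. How far apart do you find C3 and N8 on the climb? 2% into the stretch of the path in which the bonds change, the electronic energy at B3LYP-D3(BJ)/def2-SVP in the gas phase stands at 26.7 kcal/mol above the minimum at the reactant end of the path; C3-N8 is 2.54 Å long (bond order 0.10).

Next, the top of the climb. Where does the transition state lie? The transition state lies at 64% of the stretch of the path in which the bonds change. And how high is it? The climb to it comes out as a barrier in electronic energy above the minimum at the reactant end of the path at B3LYP-D3(BJ)/def2-SVP in the gas phase that comes to 46.3 kcal/mol, beside a barrier in electronic energy above the minimum at the reactant end of the path at ωB97M-V/def2-TZVP//B3LYP-D3(BJ)/def2-SVP in the gas phase that comes to 47.5 kcal/mol. On the height, the blind forecast of 43.0 kcal/mol for the barrier in electronic energy above the minimum at the reactant end of the path at B3LYP-D3(BJ)/def2-SVP in the gas phase was 3.3 kcal/mol too low.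

Where along the stretch does the new bond get halfway? C3-N8 reaches half of its change at 61% of the stretch of the path in which the bonds change. The blind forecast that the transition state would be late does not hold: judged by how far the bond changes have come, the transition state is central. Now the course of the bonds: the forecast that the path would run in one stage holds: along the path the bonds change in one stage.

Go beyond the saddle point and look at the same two atoms, C3 and N8, once more. 75% into the stretch of the path in which the bonds change, the electronic energy at B3LYP-D3(BJ)/def2-SVP in the gas phase stands at 44.6 kcal/mol above the minimum at the reactant end of the path; C3-N8 is 1.88 Å long (bond order 0.65). The point at 75% of that stretch is not the path's end: its energy stands 16.7 kcal/mol above the minimum at the product end of the path. The calculation finds a reaction energy in electronic energy between the minima at the two ends of the path at B3LYP-D3(BJ)/def2-SVP in the gas phase that comes to 27.9 kcal/mol.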